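`O=C(NS(=O)(=O)c1ccccc1)c1c[n:3][n:1](-[c:5]2[cH:7]c(Cl)c(Cl)c[c:8]2[CH3:2])[c:9]1C(F)(F)[F:4]`

We begin with a pyrazole ring and a benzene ring, joined by a single bond from the ring nitrogen N1 to the ring carbon C5. On the board it reads `O=C(NS(=O)(=O)c1ccccc1)c1c[n:3][n:1](-[c:5]2[cH:7]c(Cl)c(Cl)c[c:8]2[CH3:2])[c:9]1C(F)(F)[F:4]`. The pyrazole also carries, on the carbon beside C9, a carbonyl group tied to a sulfonamide nitrogen and on to a phenyl ring, while the benzene ring carries a pair of chlorine atoms on its far edge. The moving part is N1-C5, and we spin it while everything else rides along. No bond forms or breaks: this is the passage of two linked aromatic rings through a common plane. We mark the neighbours of that bond first. Around N1-C5, C8 bears a methyl group, C7 bears a hydrogen, C9 bears a trifluoromethyl group and N3 is bare. We sketch the passage itself. In the flat form C9 lines up with C7, and N3 with C8. The neural network potential OrbMol v2 yielded the energies and coordinates.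

The forecaster reasoned that this passage paired the ortho positions in the easier of the available ways, with the trifluoromethyl group facing a mere hydrogen and the methyl group facing a bare nitrogen. The forecaster took the starting form to stand nearly perpendicular, for both groups pushed the benzene ring out of the pyrazole plane and conjugation across N1-C5 was too weak to resist. The main cost of crossing the plane, in that view, lay in F4 and its neighbouring fluorines pressing on H7, and the trifluoromethyl group was thought likely to rotate until two fluorines straddled H7 while the rings splayed apart with some bending at N1. The methyl against N3 looked like a milder cost, as a hydrogen such as H2 could rest near the lone pair with slight electrostatic relief and the methyl could turn to its best arrangement. Regained conjugation and a weak pull of fluorine on H7 seemed to offset a little of this, and the remote acyl sulfonamide was expected only to buttress the trifluoromethyl group slightly. Adding these up, the forecaster settled on a moderate barrier.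

The potential imitates ωB97M-V/def2-TZVPD. With that behind the numbers, we follow the path along the board. How far do the rings swing? The twist of one ring against the other goes from about 70° before the turn to 3° in the transition state and to about 80° after the turn. The guess for the twist at the start, 80°, lay about 10° too wide. At the saddle point the torsion C9-N1-C5-C8 comes to -175°. What happens on each edge? On the edge where C9 faces C7, the closest contact at the saddle point is F4···H7 at 2.12 Å. At the saddle point, where N3 meets C8, N3···H2 is down to 2.48 Å. We look next at the hinge itself. The angle C9-N1-C5 reads 133° in the transition structure, against 128° before the turn and 129° after the turn. N1-C5 is 1.44 Å at the saddle, against 1.43 Å before the turn and 1.43 Å after the turn. What does the passage cost? Barriers count from the starting minimum, in gas-phase electronic energy, except where stated. We write a barrier of 12.2 kcal/mol in electronic energy on the board, and next to it a barrier of 14.3 kcal/mol in free energy at 298 K, low modes treated after Grimme. A single initial conformer lies behind the barrier. The forecast of 8.0 kcal/mol for the barrier in electronic energy proved 4.2 kcal/mol too low. Then we set the ends of the path side by side. End minus start is 0.6 kcal/mol in electronic energy, too little to call one the lower. The free energy of the step at 298 K comes to 1.2 kcal/mol. We draw a line under this path. Only this passage was computed, not the one that brings C9 past C8.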